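The step: `CCOC(=O)c1cc([C@H]2OC[C:5](=[O:3])[C@@H]2Cl)oc1C.[FeH2:8]<-1<-2(<-[P:6](C(C)C)(CC[NH:9]2CC[P:1]1(C(C)C)C(C)C)C(C)C)<-[C-]#[O+]>>CCOC(=O)c1cc([C@H]2OC[C@H:5]([O-:3])[C@@H]2Cl)oc1C.[FeH+:8]<-1<-2(<-[C-]#[O+])<-[P:6](C(C)C)(C(C)C)CC[NH:9]2CC[P:1]1(C(C)C)C(C)C`. I start at the ethyl ester, whose carbonyl carbon sits on a furan ring. That furan also carries a methyl group, on the carbon bonded to both the ester-bearing carbon and the furan oxygen. On the far side of the furan oxygen, a second five-membered ring hangs on. Walking round it, I pass a ring oxygen, then a methylene group, then the ketone carbon C5 with its oxygen O3, then a carbon bearing chlorine, and I arrive back at the carbon bonded to the furan. That ends the organic partner. In the other partner, I go from the isopropyl groups on P1 along the ethylene link to N9, which carries H9, and on to Fe8, which holds H8a and H8b.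

The step is the shift of a hydride from a pincer complex of iron to a carbonyl group, as far as the ion pair. The ligands on Fe8 at the start include carbon monoxide and an amine pincer with two diisopropylphosphino arms. A neural network potential named OrbMol v2 produced coordinates and energies. As the drawing has it, C5-H8a forms while Fe8-H8a breaks.

The drawing leaves a few things open. How far has H8a travelled at the transition state? Has O3 already reached H9 by then? What holds O3 after the step? Does H8a let go of Fe8 entirely? What is the barrier, and where does the end sit against the start?

Now the three points, in order. The two drawn molecules make up a single complex at the start. Bond lengths at the start and the end are left out, as too few were checked. C5-H8a is 1.66 Å in the transition state, and at the transition state Fe8-H8a reads 1.65 Å. O3···H9 comes to 2.02 Å at the transition state, and at the transition state N9-H9 stands at 1.02 Å. At the transition state O3-C5 reads 1.23 Å, and at the saddle point Fe8-H8b measures 1.54 Å. Fe8-P1 reads 2.20 Å in the transition structure, and Fe8-P6 reads 2.21 Å in the transition state. The step ends at an ion pair, in which O3 is held by H9 on N9. At the end H8a still bridges to Fe8, a contact that is not drawn.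

Last come the energies. OrbMol v2 imitates ωB97M-V/def2-TZVPD; a small network trained at that level on similar steps corrected the electronic energies. The complex was taken as a singlet throughout. The scale is gas-phase electronic energy, from the starting minimum. The path crosses a saddle point 5.1 kcal/mol above the start. Only one starting conformer and arrangement of the partners was followed. End minus start comes to -0.5 kcal/mol, and the two count as level. Zero-point energy is not part of the electronic energies, and a hydrogen moves in this step.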